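Let us look at the board before any number. On one side stands `CCC(=O)[N-:4][N+:9](C)=[CH2:7]`: N4 carries the formal negative charge and a propanoyl group, its neighbour N9 carries the formal positive charge and a methyl group, and N9 is double-bonded to the methylene end C7. Its partner is `C[C:8]#[CH:5]`, where C5 is the alkyne end that keeps its hydrogen and C8 bears a methyl group. The drawn product is `CCC(=O)[N:4]1[N:9](C)[CH2:7][CH:5]=[C:8]1C`.

Two bonds form: C7-C5 and N4-C8. They close a ring of five atoms in the product, C7-N9 drops to a single bond, and C5-C8 is a double bond there. As drawn, from left to right, this step is a 1,3-dipolar cycloaddition of an azomethine imine to an alkyne.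

How high is the barrier to this step, and how far does that number differ from one level to another? How much energy separates the two sides at each level? The saddle point and the minima on both sides were optimised at B3LYP-D3(BJ)/def2-SVP, and each further level is a single point on those geometries. Here the level is B3LYP-D3(BJ)/def2-SVP in the gas phase, energies are told in electronic energy and a barrier is measured from the separated molecules, save where something else is named.

We begin with a change of basis set alone, where the calculation finds that from B3LYP-D3(BJ)/def2-SVP to B3LYP-D3(BJ)/6-31G(d)//B3LYP-D3(BJ)/def2-SVP the barrier, counted from the separated molecules, moves by 1.0 kcal/mol: the two values count as about the same; both barriers are in electronic energy in the gas phase. The next level brings another functional and another basis set, and in the calculation from B3LYP-D3(BJ)/def2-SVP to M06-2X/6-311+G(d,p)//B3LYP-D3(BJ)/def2-SVP the barrier, counted from the separated molecules, rises by 4.3 kcal/mol; both barriers are in electronic energy in the gas phase. A third functional comes onto the board, with the basis set we have just used, and here the computed result is that from B3LYP-D3(BJ)/def2-SVP to ωB97X-D/6-311+G(d,p)//B3LYP-D3(BJ)/def2-SVP the barrier, counted from the separated molecules, rises by 4.5 kcal/mol; both barriers are in electronic energy in the gas phase. We keep that name and change the basis set once more, and on the same geometries from B3LYP-D3(BJ)/def2-SVP to ωB97X-D/def2-TZVP//B3LYP-D3(BJ)/def2-SVP the barrier, counted from the separated molecules, rises by 5.6 kcal/mol; both barriers are in electronic energy in the gas phase.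

Now we write out the barriers themselves, beginning at the level of the geometry and then taking the levels in the same order. The barrier in electronic energy above the separated molecules in the gas phase, always with the saddle point and the minima on both sides as optimised at B3LYP-D3(BJ)/def2-SVP, comes to 8.6 kcal/mol at B3LYP-D3(BJ)/def2-SVP, 7.6 kcal/mol at B3LYP-D3(BJ)/6-31G(d), 12.9 kcal/mol at M06-2X/6-311+G(d,p), 13.1 kcal/mol at ωB97X-D/6-311+G(d,p) and 14.2 kcal/mol at ωB97X-D/def2-TZVP.

The two sides of the step get a row of their own, in the same order. At its head the calculation places a reaction energy that comes to -64.2 kcal/mol in electronic energy between the separate, relaxed molecules of the two sides at B3LYP-D3(BJ)/def2-SVP in the gas phase. Beside it we write a reaction energy that comes to -64.5 kcal/mol in electronic energy between the separate, relaxed molecules of the two sides at B3LYP-D3(BJ)/6-31G(d)//B3LYP-D3(BJ)/def2-SVP in the gas phase. The row continues with a reaction energy that comes to -61.4 kcal/mol in electronic energy between the separate, relaxed molecules of the two sides at M06-2X/6-311+G(d,p)//B3LYP-D3(BJ)/def2-SVP in the gas phase. Next comes a reaction energy that comes to -63.7 kcal/mol in electronic energy between the separate, relaxed molecules of the two sides at ωB97X-D/6-311+G(d,p)//B3LYP-D3(BJ)/def2-SVP in the gas phase. The row ends with a reaction energy that comes to -62.9 kcal/mol in electronic energy between the separate, relaxed molecules of the two sides at ωB97X-D/def2-TZVP//B3LYP-D3(BJ)/def2-SVP in the gas phase.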